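Both reactions start from a five-membered ring that carries a carbonyl oxygen and a phenyl group. The cyclopropyl member, drawn with labels on its reacting atoms, runs as `O=[c:2]1[o:9][c:6](-c2ccccc2)[n:3][n:5]1C1CC1>>O=[C:2]=[O:9].c1ccc([C:6]#[N+:3][N-:5]C2CC2)cc1`. The ring gives up carbon dioxide: C6-O9 breaks, N5-C2 breaks, and C2 leaves with O9 and its carbonyl oxygen, while C6, N3 and N5 stay joined as an open chain that still holds the phenyl group on C6.

One thing differs. The group on N5 is cyclopropyl in one member and 3,5-difluorophenyl in the other. N5 is an atom that loses a bond in this step, and the exchanged group stands directly on it. How far does the barrier move with this exchange? Does the exchange touch N5-C2 alone, or C6-O9 as well? What charge sits on the reacting atoms?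

Start with the barrier. Unless something else is named, an energy here is an electronic energy at ωB97M-V/def2-TZVP on geometries from B3LYP-D3(BJ)/def2-SVP in the gas phase, and a barrier is counted from the minimum at the reactant end of the path. For the exchange of the group, the calculation finds that going from the 3,5-difluorophenyl member to the cyclopropyl member raises the barrier in electronic energy above the minimum at the reactant end of the path at ωB97M-V/def2-TZVP//B3LYP-D3(BJ)/def2-SVP in the gas phase by 1.7 kcal/mol, from 59.6 kcal/mol to 61.3 kcal/mol.

Next come the two breaking bonds. N5-C2 is the bond at the atom with the exchanged group, and C6-O9 joins two other atoms. Bond orders are Wiberg bond orders in the IAO basis and charges are IAO charges, at B3LYP-D3(BJ)/def2-SVP. Which of the two has come further in each member? At the transition state of the cyclopropyl member, C6-O9 is further along than N5-C2, and at the transition state of the 3,5-difluorophenyl member, C6-O9 is further along than N5-C2. Do the members differ in the progress of these bonds, or in the charges at the two ends of N5-C2? The two members are about the same in the mean share of their change in bond order that the two breaking bonds have made, the charge on N5 and the charge on C2, all at the transition state. As for the place on the path, the transition state is late in both members.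

How evenly do the bonds change in each member? The synchronicity at the transition state of the cyclopropyl member, 0.70, is smaller than that at the transition state of the 3,5-difluorophenyl member, 0.78. And where does each step end? The reaction energy in electronic energy between the minima at the two ends of the path at ωB97M-V/def2-TZVP//B3LYP-D3(BJ)/def2-SVP in the gas phase for the 3,5-difluorophenyl member, 42.0 kcal/mol, is lower than that for the cyclopropyl member, 47.6 kcal/mol.

That leaves C6 and O9, the two atoms of the other breaking bond, whose charges at the transition state are still open. At the carbon end, the charge on C6 at the transition state of the cyclopropyl member, 0.23 e, is more negative than that at the transition state of the 3,5-difluorophenyl member, 0.26 e. At the oxygen end, the charge on O9 at the transition state of the 3,5-difluorophenyl member, -0.48 e, is more positive than that at the transition state of the cyclopropyl member, -0.53 e.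

Does the charge on O9 at the transition state go along with the barrier in this pair?

In this pair the lower barrier in electronic energy above the minimum at the reactant end of the path at ωB97M-V/def2-TZVP//B3LYP-D3(BJ)/def2-SVP in the gas phase goes with the less negative charge on O9 at the transition state.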